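`C[C:2]1=[C:5](C(F)(F)F)[C@@:9]2(Cl)[C:1](=O)[O:7][C@@H:11]1[CH:8]=[CH:6]2>>O=[C:1]=[O:7].C[c:2]1[cH:11][cH:8][cH:6][c:9](Cl)[c:5]1C(F)(F)F`

`C[C:2]1=[C:5](C(F)(F)F)[C@@:9]2(C(F)(F)F)[C:1](=O)[O:7][C@@H:11]1[CH:8]=[CH:6]2>>O=[C:1]=[O:7].C[c:2]1[cH:11][cH:8][cH:6][c:9](C(F)(F)F)[c:5]1C(F)(F)F`

The pair shown is made of two reactions of a single class: from left to right as drawn, a retro-Diels-Alder loss of carbon dioxide from the bicyclic adduct of a 2-pyrone and an alkyne each time.

The chloro member has a chlorine atom on C9 where the trifluoromethyl member has a trifluoromethyl group, and that is the single change between the two structures. The left-hand side of each reaction is one molecule: a carbon ring of six atoms with a lactone bridge across it. C1 and O7 make up that bridge, with C1 bonded to C9 and O7 bonded to C11. The right-hand side is two molecules: carbon dioxide, which holds C1, O7 and the carbonyl oxygen of the bridge, and a benzene ring made of C2, C5, C9, C6, C8 and C11. Two bonds break, C9-C1 and C11-O7, in both members. No link appears between atoms that were unbonded on the left-hand side. The new bonding lies between atoms already joined: O7-C1 rises to a double bond, and the carbon ring, drawn on the left with double bonds at C5-C2 and C6-C8 and single bonds at C9-C5, C9-C6, C8-C11 and C11-C2, is drawn on the right as a benzene ring. The changed group sits directly on C9, an atom whose bonds change. On the left-hand side C9 holds that group, C1, C5 and C6. On the right-hand side C9 is a ring carbon that holds the group, with C5 and C6 as its neighbours, and C1 is gone from it.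

Right-hand side less left-hand side, taken between the separate, relaxed molecules of the two sides: that is either member's reaction energy; the four reaction energies are computed at B3LYP-D3(BJ)/def2-SVP for the gas phase; lower means further towards the negative; at 1.0 kcal/mol or less apart, two reaction energies are too close to call; the same structures, optimised at B3LYP-D3(BJ)/def2-SVP, are used for both kinds of energy, and the harmonic frequencies come from that level; the conditions behind a free energy are an ideal gas at 1 atm for each molecule, and 298.15 K; two product molecules have more free motion than the one reactant had, and only the free energy counts that gain of entropy. The reaction energies in electronic energy are -48.5 kcal/mol (the chloro member) and -46.6 kcal/mol (the trifluoromethyl member), so that the chloro member lies 1.9 kcal/mol lower. Taken in free energy, the reaction energy is -61.5 kcal/mol in the chloro member's case and -59.9 kcal/mol in the trifluoromethyl member's; the two differ by 1.6 kcal/mol, with the chloro member the lower. Run the trifluoromethyl member's reaction forwards and the chloro member's backwards, on paper: the energy of that exchange is the trifluoromethyl member's reaction energy less the chloro member's. From electronic energy to free energy, -13.0 kcal/mol is the shift of the chloro member's reaction energy and -13.3 kcal/mol that of the trifluoromethyl member's; the difference reads +1.9 kcal/mol in electronic energy and +1.6 kcal/mol in free energy and so changes by 0.3 kcal/mol. The count for this class covers 326 pairs built from 245 reactions: 0.4 kcal/mol is the median size of a difference's change, 13.4 kcal/mol that of a reaction energy's shift; in eight pairs out of ten the change is 0.8 kcal/mol or less; a lower member can be named in electronic energy in 247 pairs: in free energy the same member is lower in 213, the other in none, and the call is too close in 34; this pair was itself counted. In the case of one more pair from this class, the difference in electronic energy is kept as the estimate in free energy, with 0.8 kcal/mol either way covering eight cases out of ten; in 213 of the 247 ranked pairs the lower member stays the same; for a single reaction energy the median shift is 13.4 kcal/mol, two times the difference's 0.4 kcal/mol or more; the accuracy of the harmonic treatment is not what these counts test. Carried over unchanged, this pair's difference would be off by 0.3 kcal/mol, within the 0.8 kcal/mol allowed; and the chloro member keeps the lower reaction energy from electronic energy to free energy.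

How often such an estimate holds was counted on some computed cases of the class; for further cases it may hold less often.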